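In `C[C@H:4]1[CH:3]=[C:1](c2cccc([N+](=O)[O-])c2)[CH2:7][C:5](=O)[O:6]1>>C/[CH:4]=[CH:3]/[C:1](c1cccc([N+](=O)[O-])c1)=[CH2:7].O=[C:5]=[O:6]`, which bonds have to go? Two of them: C7-C5 and C4-O6 break, and nothing has to be made between atoms that stood apart. Read the ring for yourself: C4, C3, C1, C7, C5 and O6 make six atoms, with a methyl group on C4, the nitrophenyl group on C1 and a carbonyl oxygen on C5. Cut those two bonds and the ring is gone. C5 departs with O6 and the carbonyl oxygen as carbon dioxide, `O=[C:5]=[O:6]`. The remaining carbons make the diene `[CH2:7]=[C:1](/[CH:3]=[CH:4]/C)c1cccc([N+](=O)[O-])c1`. What happens to the bonds that stay? C7-C1 rises to a double bond, C3-C4 rises to a double bond, C1-C3 drops to a single bond, and O6-C5 rises to a double bond. The step drawn here, read from left to right, is a retro-hetero-Diels-Alder loss of carbon dioxide from a 3,6-dihydro-2-pyranone to a diene.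

The saddle point and the minima on both sides were optimised at B3LYP-D3(BJ)/def2-SVP in the gas phase; each other level you meet here is a single point on those geometries. What is open? How high is the barrier, how far does that number differ from level to level, and what does the reaction energy come to on each?

For the height you need a convention. Barriers are counted from the reactant at its lowest located minimum; unless something else is named they are given in electronic energy, in the gas phase, at B3LYP-D3(BJ)/def2-SVP. Where does the saddle point stand on that count? The calculation gives a barrier in electronic energy above the reactant at its lowest located minimum at B3LYP-D3(BJ)/def2-SVP in the gas phase that comes to 32.7 kcal/mol. Now keep the functional and take another basis set: on those same geometries you get a barrier in electronic energy above the reactant at its lowest located minimum at B3LYP-D3(BJ)/def2-TZVP//B3LYP-D3(BJ)/def2-SVP in the gas phase that comes to 29.7 kcal/mol. What about a second functional with that basis set? There you get a barrier in electronic energy above the reactant at its lowest located minimum at PBE0-D3(BJ)/def2-TZVP//B3LYP-D3(BJ)/def2-SVP in the gas phase that comes to 35.1 kcal/mol. Two levels remain, each with a functional and a basis set of its own. The next of them yields a barrier in electronic energy above the reactant at its lowest located minimum at M06-2X/6-311+G(d,p)//B3LYP-D3(BJ)/def2-SVP in the gas phase that comes to 38.7 kcal/mol. The final one yields a barrier in electronic energy above the reactant at its lowest located minimum at ωB97X-D/def2-SVP//B3LYP-D3(BJ)/def2-SVP in the gas phase that comes to 40.2 kcal/mol.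

Now the reaction energies, in the order of levels you have just followed. The optimised structures give a reaction energy of 3.9 kcal/mol in electronic energy between the separate, relaxed molecules of the two sides at B3LYP-D3(BJ)/def2-SVP in the gas phase. With the other basis set you find a reaction energy of -2.8 kcal/mol in electronic energy between the separate, relaxed molecules of the two sides at B3LYP-D3(BJ)/def2-TZVP//B3LYP-D3(BJ)/def2-SVP in the gas phase. Next comes a reaction energy of 5.5 kcal/mol in electronic energy between the separate, relaxed molecules of the two sides at PBE0-D3(BJ)/def2-TZVP//B3LYP-D3(BJ)/def2-SVP in the gas phase. Then you read a reaction energy of 3.0 kcal/mol in electronic energy between the separate, relaxed molecules of the two sides at M06-2X/6-311+G(d,p)//B3LYP-D3(BJ)/def2-SVP in the gas phase. The list closes with a reaction energy of 7.2 kcal/mol in electronic energy between the separate, relaxed molecules of the two sides at ωB97X-D/def2-SVP//B3LYP-D3(BJ)/def2-SVP in the gas phase.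

How large is each shift of the barrier against the level of the geometry? Go through the levels once more. With the basis set step, set against B3LYP-D3(BJ)/def2-SVP, B3LYP-D3(BJ)/def2-TZVP//B3LYP-D3(BJ)/def2-SVP lowers the barrier, counted from the reactant at its lowest located minimum, by 3.0 kcal/mol, both in electronic energy in the gas phase. Turning to the second functional, set against B3LYP-D3(BJ)/def2-SVP, PBE0-D3(BJ)/def2-TZVP//B3LYP-D3(BJ)/def2-SVP raises the barrier, counted from the reactant at its lowest located minimum, by 2.4 kcal/mol, both in electronic energy in the gas phase. For the next level, set against B3LYP-D3(BJ)/def2-SVP, M06-2X/6-311+G(d,p)//B3LYP-D3(BJ)/def2-SVP raises the barrier, counted from the reactant at its lowest located minimum, by 6.0 kcal/mol, both in electronic energy in the gas phase. And for the final one, set against B3LYP-D3(BJ)/def2-SVP, ωB97X-D/def2-SVP//B3LYP-D3(BJ)/def2-SVP raises the barrier, counted from the reactant at its lowest located minimum, by 7.5 kcal/mol, both in electronic energy in the gas phase.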